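On seeing the two structures, the first thought would go to the trifluoromethyl ketone group and to what it should do to the alkene that carries it. The step in question is drawn as `CC[C:2]([CH:4]=[CH2:7])=[CH2:8].C[C:1](C(=O)C(F)(F)F)=[CH2:5]>>CC[C:2]1=[CH:4][CH2:7][C@:1](C)(C(=O)C(F)(F)F)[CH2:5][CH2:8]1`. The step drawn here, read from left to right, is a Diels-Alder reaction. Partner A is `[CH2:7]=[CH:4][C:2](=[CH2:8])CC`, which bears C2, C4, C7 and C8, and partner B is `[CH2:5]=[C:1](C)C(=O)C(F)(F)F`, which bears C1 and C5. In the drawing, C2 bears an ethyl group and C1 bears a methyl group and the trifluoromethyl ketone group, while C5, C7 and C8 are methylene ends. Two bonds form, C7-C1 and C8-C5, so a six-membered ring closes. In the same step C4-C2 rises to a double bond, and C7-C4, C2-C8 and C1-C5 each drop to a single bond.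

The forecaster reasoned that the ketone group would pull electron density out of the alkene of partner B. That pull should make partner B a good match for the alkyl-substituted diene and should bring the barrier below that of an unactivated alkene. The forecaster argued that C1 would work against this by ending up quaternary, with its methyl and ketone groups close to the incoming C7. The forecaster concluded that the barrier would come from the balance of these two influences. The two new bonds should be clearly unequal. The forecaster expected C8-C5 to be the shorter, since C5 should carry the largest orbital coefficient and nothing should stand in its way. It reasoned that C7-C1 would trail behind at the substituted carbon. The forecaster argued that a strongly exothermic step with long forming bonds should have its saddle point early on the path.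

The calculation places the reacting atoms of the transition state in a ring of six atoms, endo with respect to the trifluoroacetyl group and s-cis at the carbonyl group on C1. Take the new bond at C5 now. Next to C8-C5 at 1.53 Å at the product end of the path stands C8-C5 at 2.07 Å at the transition state. The forecast of 2.05 Å for C8-C5 is 0.02 Å shorter than the calculated value and counts as a hit. For the new bond at C1, the optimised structures pair C7-C1 at 1.55 Å at the product end of the path with C7-C1 at 2.72 Å at the transition state. The forecast of 2.55 Å for C7-C1 is 0.17 Å shorter than the calculated value.

Lengths are one measure of progress, and bond orders are another. By bond order is meant the Wiberg bond order in the IAO basis, by charge the IAO charge, at B3LYP-D3(BJ)/def2-SVP. The saddle point carries C8-C5 with a bond order of 0.46 at the transition state and C7-C1 with a bond order of 0.15. Within partner A stand C4-C2 with a bond order of 1.28, C7-C4 with a bond order of 1.65 and C2-C8 with a bond order of 1.43. Partner B has C1-C5 with a bond order of 1.42. C8-C5 stands at 44% of its change in bond order, and C7-C1 stands at 15% of its change in bond order. The two forming bonds have made 30% of their change in bond order on average, and the computed structure has a synchronicity of 0.51 at the transition state. Where on the path does this saddle point lie? The blind forecast that the transition state would be early holds: the saddle point is early. As for the sequence of the two new bonds, along the path C8-C5 changes before C7-C1.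

What passes between the two molecules on the way there? Partner A has given up 0.17 e of charge at the transition state, and partner B has taken up 0.17 e of charge at the transition state. On the side of the frontier orbitals, the gap from the HOMO of partner B to the LUMO of partner A at B3LYP-D3(BJ)/def2-SVP, 7.0 eV, is larger than the gap from the HOMO of partner A to the LUMO of partner B at B3LYP-D3(BJ)/def2-SVP, 3.9 eV.

The energies come next. The level is ωB97M-V/def2-TZVP//B3LYP-D3(BJ)/def2-SVP in the gas phase, the energies are given in electronic energy and a barrier is counted from the separated molecules, unless something else is named. Splitting the saddle point into its two distorted partners, one finds that the electronic distortion energy of partner A at B3LYP-D3(BJ)/def2-SVP in the gas phase, 16.1 kcal/mol, is larger than that of partner B, 11.2 kcal/mol. Against those costs stands an electronic interaction energy of -21.6 kcal/mol between the two distorted partners at the transition state at B3LYP-D3(BJ)/def2-SVP in the gas phase. The 16.1 kcal/mol of electronic energy to distort partner A, the 11.2 kcal/mol of electronic energy to distort partner B and the electronic interaction energy of -21.6 kcal/mol between them add up to the barrier of 5.7 kcal/mol in electronic energy above the separated molecules at B3LYP-D3(BJ)/def2-SVP in the gas phase. A continuum medium can be applied to this same barrier: going from the gas phase to the SMD (solvation model based on density) continuum model of toluene at B3LYP-D3(BJ)/def2-SVP, in electronic energy, moves the barrier, counted from the separated molecules, by 0.4 kcal/mol: the two values count as about the same. The polar medium was treated in the same way: going from the gas phase to the SMD (solvation model based on density) continuum model of acetonitrile at B3LYP-D3(BJ)/def2-SVP, in electronic energy, moves the barrier, counted from the separated molecules, by 0.3 kcal/mol: the two values count as about the same. The comparison across functionals closes the account of the height: on the geometries optimised at B3LYP-D3(BJ)/def2-SVP, the saddle point's and those of the minima on both sides, the barrier in electronic energy above the separated molecules in the gas phase comes to 5.7 kcal/mol at B3LYP-D3(BJ)/def2-SVP, 16.7 kcal/mol at B3LYP/6-31G(d), 9.0 kcal/mol at PBE0-D3(BJ)/def2-TZVP, 14.7 kcal/mol at ωB97X-D/def2-TZVP and 14.7 kcal/mol at ωB97M-V/def2-TZVP. The blind forecast of 17.0 kcal/mol for the barrier in electronic energy above the separated molecules at ωB97M-V/def2-TZVP//B3LYP-D3(BJ)/def2-SVP in the gas phase lies 2.3 kcal/mol over the calculated value.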